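The groups on and next to the reacting atoms can be read straight from the drawing: `[CH3:6][OH:3].C/[N:4]=[CH:1]/c1ccccc1Cl>>[CH2:6]=[O:3].C[NH:4][CH2:1]c1ccccc1Cl`. As drawn, from left to right, this step is an uncatalysed transfer of two hydrogens from an alcohol to an imine. The alcohol is methanol, `[CH3:6][OH:3]`: C6 bears three hydrogens, H6 among them, and O3 bears H3. The imine, `C/[N:4]=[CH:1]/c1ccccc1Cl`, has a methyl group on N4. Its C1 carries one hydrogen and a benzene ring, and that ring has a chlorine on the carbon next to the one joined to C1. C1 and N4 share a double bond. No formal charge stands on any atom of the four molecules. On the right stand formaldehyde, `[CH2:6]=[O:3]`, and the amine `C[NH:4][CH2:1]c1ccccc1Cl`. H6 passes from C6 to C1: H6-C6 breaks and H6-C1 forms. H3 passes from O3 to N4: O3-H3 breaks and H3-N4 forms. The two hydrogens start on neighbouring atoms of methanol and end on the two atoms of the imine's former double bond. C6-O3 rises to a double bond, and C1-N4 drops to a single bond. In formaldehyde, O3 has C6 as its sole partner. In the amine, N4 bears the former H3, and C1 bears two hydrogens, the former H6 among them.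

The comparison is of electronic energies in the gas phase; one set of geometries, optimised at B3LYP-D3(BJ)/def2-SVP, serves both levels; by reaction energy is meant the difference between the separate, relaxed molecules of the two sides. This step's reaction energy reads 1.8 kcal/mol at B3LYP-D3(BJ)/def2-SVP and 4.0 kcal/mol at B3LYP-D3(BJ)/def2-TZVP; the shift is +2.2 kcal/mol. For this class (168 counted steps), shifts run from +1.2 kcal/mol to +3.2 kcal/mol in eight cases of ten, with a median of +2.1 kcal/mol; among those counted, this step lies inside that span. For a further step of this class, the reaction energy at B3LYP-D3(BJ)/def2-TZVP is estimated as the one at B3LYP-D3(BJ)/def2-SVP plus 2.1 kcal/mol, give or take 1.1 kcal/mol, as far as that span reaches from the median; it is the shift's spread that the margin measures: how near either level comes to the true value is another matter. For this step the rule yields 1.8 kcal/mol plus 2.1 kcal/mol, that is 3.9 kcal/mol; the calculation at B3LYP-D3(BJ)/def2-TZVP has 4.0 kcal/mol; 0.1 kcal/mol apart, inside the margin.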